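Which bonds does the step `CC(=O)O/[CH:2]=[CH:1]/[CH:5]=[CH2:4].C[N:9]=[O:6]>>CC(=O)O[C@H:2]1[CH:1]=[CH:5][CH2:4][N:9](C)[O:6]1` form and change, and what stands at its reacting atoms?

An acetoxy group stands on C2 of the diene `[CH2:4]=[CH:5]/[CH:1]=[CH:2]/OC(C)=O`, bonded through its ester oxygen, and C4 at the other end of the chain is a methylene end. A methyl group stands on N9 of `C[N:9]=[O:6]`, and O6 carries no substituent. As drawn, from left to right, this step is a hetero-Diels-Alder reaction of a diene with a heterodienophile.

The diene is a chain of four carbons, C2, C1, C5 and C4, drawn with double bonds C1-C2 and C4-C5 and a single bond C5-C1. Its partner, nitrosomethane, has a double bond N9-O6. The product `CC(=O)O[C@H:2]1[CH:1]=[CH:5][CH2:4][N:9](C)[O:6]1` is one molecule, a six-membered ring of O6, C2, C1, C5, C4 and N9. Two bonds form: C4-N9 joins the methylene end to nitrogen, and C2-O6 joins the acetoxy-bearing carbon to oxygen. No bond breaks. C1-C2 drops to a single bond, C4-C5 drops to a single bond, N9-O6 drops to a single bond, and C5-C1 rises to a double bond. In the product C2 bears two oxygens, O6 and the ester oxygen, besides C1 and one hydrogen, and it is drawn as a stereocentre with a defined configuration. N9 bears its methyl group, C4 and O6.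

By reaction energy is meant the difference between the separate, relaxed molecules of the two sides; both levels are run on one set of geometries, from B3LYP-D3(BJ)/def2-SVP; all energies are electronic energies in the gas phase. From B3LYP/def2-SVP to B3LYP-D3(BJ)/def2-SVP this step's reaction energy goes from -32.6 kcal/mol to -38.4 kcal/mol: the reaction energy shifts by -5.8 kcal/mol. Among the 648 steps counted for this class, the shift has a median of -6.7 kcal/mol, eight of ten from -8.3 kcal/mol to -5.1 kcal/mol; this step, one of those counted, lies inside that span. As to a further step of the class, the estimate of the reaction energy at B3LYP-D3(BJ)/def2-SVP is the value at B3LYP/def2-SVP less 6.7 kcal/mol, allowing 1.6 kcal/mol (how far the span above reaches from its median); that margin is on the change of level alone. On this step: -32.6 kcal/mol less 6.7 kcal/mol gives -39.3 kcal/mol; the value computed at B3LYP-D3(BJ)/def2-SVP is -38.4 kcal/mol, a gap of 0.9 kcal/mol, inside the margin.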